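What changes in this step, atom by atom: `C[CH2:4][OH:3].CC(C)(C)/[CH:5]=[N:1]/C>>C[CH:4]=[O:3].CC(C)(C)[CH2:5][NH:1]C`?

The step drawn here, read from left to right, is an uncatalysed transfer of two hydrogens from an alcohol to an imine.

Start on the left side. C4 of the alcohol, ethanol, carries a methyl group, the hydroxyl oxygen O3 and two hydrogens, one of them named H4, while O3 carries H3. In the imine, C5 carries a tert-butyl group and one hydrogen, and a double bond joins it to N1, which bears a methyl group.

On the right side stand two different molecules. The first is acetaldehyde, in which C4 bears a methyl group and one hydrogen and has a double bond to O3. The second is an amine, in which C5 bears the tert-butyl group and two hydrogens, and N1 bears a methyl group, C5 and the former H3.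

Two bonds are new on the product side: H4-C5 and H3-N1. Two bonds are gone: H4-C4 and O3-H3. H4 passes from C4 to C5, and H3 passes from O3 to N1. C4-O3 rises to a double bond, and C5-N1 drops to a single bond.

Each reaction energy is taken between the separate, relaxed molecules of the two sides; all energies are electronic energies in the gas phase; both levels are run on one set of geometries, from B3LYP-D3(BJ)/def2-SVP.

This step's reaction energy is -5.6 kcal/mol at B3LYP-D3(BJ)/def2-SVP and -4.3 kcal/mol at ωB97M-V/def2-TZVP; the shift is +1.3 kcal/mol.

Within the class, over 168 counted steps, the shift has a median of +1.7 kcal/mol, eight of ten from +0.2 kcal/mol to +2.8 kcal/mol; among those counted, this step lies inside that span.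

For a further step in this class, the estimate of the reaction energy at ωB97M-V/def2-TZVP is the value at B3LYP-D3(BJ)/def2-SVP plus 1.7 kcal/mol; 1.5 kcal/mol is the margin, as far as that span reaches from the median; such a margin covers the move from one level to the other and says nothing of the error left at the second.

On this step: -5.6 kcal/mol plus 1.7 kcal/mol gives -3.9 kcal/mol; the value computed at ωB97M-V/def2-TZVP is -4.3 kcal/mol, a gap of 0.4 kcal/mol, inside the margin.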